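Let us write the reaction on the board and ask which bonds have to be made and broken: `C[C:7](C)=[N:1][C:6](=O)[N:5](C)C>>C[C:7](C)([N:1]=[C:6]=O)[N:5](C)C`. C7-N5 forms and N5-C6 breaks, so the nitrogen N5, with its two methyl groups, moves from C6 over to C7. C7-N1 drops to a single bond, and N1-C6 rises to a double bond. C6 keeps its oxygen throughout, and the two methyl groups on C7 stay where they are drawn. At the saddle point the reacting atoms C7, N1, C6 and N5 form a ring of four atoms.

Our geometries all come from one place. The saddle point and the minima on both sides were optimised at B3LYP-D3(BJ)/def2-SVP in the gas phase. Every other level we bring to the board is a single point on those structures: B3LYP/def2-SVP, M06-2X/def2-TZVP and ωB97M-V/def2-TZVP. What do we want to know? How high does the saddle point stand above the reactant minimum at each of these levels? How far does that number differ from one level to the next? And where does the product minimum lie at each level?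

We need one convention on the board: the level is B3LYP-D3(BJ)/def2-SVP in the gas phase and the energies are given in electronic energy, unless something else is named; a barrier is counted from the minimum at the reactant end of the path.

We begin with the geometry's own level, where the calculation gives a barrier of 43.3 kcal/mol in electronic energy above the minimum at the reactant end of the path at B3LYP-D3(BJ)/def2-SVP in the gas phase. Next, the same structures carry a barrier of 45.9 kcal/mol in electronic energy above the minimum at the reactant end of the path at B3LYP/def2-SVP//B3LYP-D3(BJ)/def2-SVP in the gas phase. We write beneath it a barrier of 44.1 kcal/mol in electronic energy above the minimum at the reactant end of the path at M06-2X/def2-TZVP//B3LYP-D3(BJ)/def2-SVP in the gas phase. The last entry in our column is a barrier of 42.6 kcal/mol in electronic energy above the minimum at the reactant end of the path at ωB97M-V/def2-TZVP//B3LYP-D3(BJ)/def2-SVP in the gas phase.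

Now the other end of the path, taking the levels in the same sequence. For the geometry's own level we write down a reaction energy in electronic energy between the minima at the two ends of the path at B3LYP-D3(BJ)/def2-SVP in the gas phase that comes to 8.3 kcal/mol. Beside it goes a reaction energy in electronic energy between the minima at the two ends of the path at B3LYP/def2-SVP//B3LYP-D3(BJ)/def2-SVP in the gas phase that comes to 10.8 kcal/mol. Then comes a reaction energy in electronic energy between the minima at the two ends of the path at M06-2X/def2-TZVP//B3LYP-D3(BJ)/def2-SVP in the gas phase that comes to 5.4 kcal/mol. The column closes with a reaction energy in electronic energy between the minima at the two ends of the path at ωB97M-V/def2-TZVP//B3LYP-D3(BJ)/def2-SVP in the gas phase that comes to 6.7 kcal/mol.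

Let us go back to the barrier and take the shifts one at a time, each against the geometry's own level. What does the dispersion term do to the barrier? At B3LYP-D3(BJ)/def2-SVP, in electronic energy, the D3(BJ) dispersion term lowers the barrier, counted from the minimum at the reactant end of the path, by 2.6 kcal/mol. We turn to the next entry in the column: set against B3LYP-D3(BJ)/def2-SVP, M06-2X/def2-TZVP//B3LYP-D3(BJ)/def2-SVP moves the barrier, counted from the minimum at the reactant end of the path, by 0.8 kcal/mol, which counts as about the same, both in electronic energy in the gas phase. And for the final entry, set against B3LYP-D3(BJ)/def2-SVP, ωB97M-V/def2-TZVP//B3LYP-D3(BJ)/def2-SVP moves the barrier, counted from the minimum at the reactant end of the path, by 0.8 kcal/mol, which counts as about the same, both in electronic energy in the gas phase.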